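At the reactant end of the path lies `O=C1C/C(=C\c2ccncc2)O1`, which with its labels reads `O=[C:3]1[CH2:8]/[C:2](=C\c2ccncc2)[O:6]1`. The ring in it has four atoms: C3, C8, C2 and O6. C3 carries a carbonyl oxygen outside the ring and is bonded to the ring oxygen O6 and to the methylene carbon C8. C2 stands between C8 and O6, and outside the ring it has a double bond to a carbon that bears a pyridine ring. No atom carries a formal charge.

The change as drawn is `O=[C:3]1[CH2:8]/[C:2](=C\c2ccncc2)[O:6]1>>O=[C:3]=[O:6].C(c1ccncc1)=[C:2]=[CH2:8]`. As drawn, from left to right, this step is a loss of carbon dioxide from a 4-alkylidene beta-lactone to an allene.

Setting the two sides against each other, the ring has to open in two places: C8-C3 breaks and O6-C2 breaks. C3 leaves with both of its oxygens as carbon dioxide, `O=[C:3]=[O:6]`, and C3-O6 rises to a double bond. C8 and C2 remain in the allene `[CH2:8]=[C:2]=Cc1ccncc1`, where C8-C2 rises to a double bond and C2 is the central carbon, doubly bonded on each side.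

Following this along the path takes two conventions. For the energies, barriers are counted from the minimum at the reactant end of the path; unless something else is named they are given in electronic energy, in the gas phase, at B3LYP-D3(BJ)/def2-SVP. For the bonds, the bond orders are of Wiberg's kind, in the IAO basis. The two ring bonds to watch are C8-C3 and O6-C2. 26% into the stretch of the path in which the bonds change, the electronic energy at B3LYP-D3(BJ)/def2-SVP in the gas phase stands at 29.0 kcal/mol above the minimum at the reactant end of the path; C8-C3 is 1.60 Å long (bond order 0.87), O6-C2 is 1.81 Å long (0.71).

Where on the path does the transition state lie? The transition state comes at 59% of the stretch of the path in which the bonds change.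

How high does the path go at that point? The calculation gives a 49.8 kcal/mol barrier in electronic energy above the minimum at the reactant end of the path at B3LYP-D3(BJ)/def2-SVP in the gas phase. Beside it stands a 52.9 kcal/mol barrier in electronic energy above the minimum at the reactant end of the path at ωB97M-V/def2-TZVP//B3LYP-D3(BJ)/def2-SVP in the gas phase.

How far have the ring bonds gone by then, counted in bond order? The two breaking bonds have made 62% of their change in bond order at the transition state, on average: by that measure (under 40% early, over 60% late) it is late; where it lies on the way, in per cent of the stretch, is another measure.

Do C8-C3 and O6-C2 change together, or one after the other? Along the path C8-C3 lags behind O6-C2. In terms of position on the path, O6-C2 reaches half of its change at 44% of the stretch of the path in which the bonds change, and C8-C3 reaches half of its change at 61% of that stretch. Along the path the bonds change in one stage.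

Past the transition state, the same two ring bonds, C8-C3 and O6-C2, are the ones to look at again. 97% into the stretch of the path in which the bonds change, the electronic energy at B3LYP-D3(BJ)/def2-SVP in the gas phase stands at 24.4 kcal/mol above the minimum at the reactant end of the path; C8-C3 is 2.21 Å long (bond order 0.09), O6-C2 is 2.32 Å long (0.02).

The point at 97% of that stretch is not the path's end: its energy stands 27.9 kcal/mol above the minimum at the product end of the path. The step as a whole has a reaction energy in electronic energy between the minima at the two ends of the path at B3LYP-D3(BJ)/def2-SVP in the gas phase that comes to -3.5 kcal/mol.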